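Which bonds have to be made and broken in `C[N+:8](=[CH2:3])[N-:4]C(=O)c1ccccc1.CS[C:7]#[CH:2]>>CS[C:7]1=[CH:2][N:4](C(=O)c2ccccc2)[N:8](C)[CH2:3]1`? As drawn, from left to right, this step is a 1,3-dipolar cycloaddition of an azomethine imine to an alkyne. Two bonds form, C3-C7 and N4-C2, and you will find none that breaks outright. What happens to the bonds already there between the reacting atoms? C3-N8 drops to a single bond, and C7-C2, drawn triple in the alkyne, is drawn double in the product.

Now take each molecule in turn. In the azomethine imine, the chain of reacting atoms runs C3, N8, N4. C3 is a methylene end with two hydrogens, double-bonded to N8. N8 carries the formal positive charge and a methyl group. N4 carries the formal negative charge and a benzoyl group, a carbonyl carbon joined to a phenyl ring. What does the alkyne bring? Its two carbons differ: C7 bears a methylthio group, with the sulfur directly on the carbon, and C2 bears a single hydrogen.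

What is new in the product? You now have a five-membered ring of C7, C2, N4, N8 and C3, with the two nitrogens as neighbours and no formal charges. C3 is a ring methylene between N8 and C7, and C2 now bears N4 beside its hydrogen.

Gas phase, electronic energies, barriers from the separated molecules; the geometries come from B3LYP-D3(BJ)/def2-SVP. This step's barrier is 10.1 kcal/mol at M06-2X/def2-TZVP and 9.3 kcal/mol at ωB97M-V/def2-TZVP: it moves by -0.8 kcal/mol. In its class 392 steps are computed alike, median move -1.1 kcal/mol; eight of ten are found in the span from -1.6 kcal/mol to -0.5 kcal/mol: this step lies inside that span. Take what M06-2X/def2-TZVP gives for the barrier of a next step computed alike, add the class's median, and the result estimates the ωB97M-V/def2-TZVP barrier within an allowance of 0.6 kcal/mol: it held in eight of ten or more of these steps. Before anything is added, this step's two barriers stand 0.8 kcal/mol apart; once the median is added the distance is 0.3 kcal/mol (the sum: 9.0 kcal/mol): within the allowance. This step is one of the 392 steps counted.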